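Which groups sit on the reacting atoms, before any number is allowed in? The step as drawn is `[BH3-:9][NH3+:7].C[C@H](C1OCCO1)[CH:6]=[O:1]>>[BH2:9][NH2:7].C[C@H](C1OCCO1)[CH2:6][OH:1]`. As drawn, from left to right, this step is a transfer of two hydrogens from an amine borane to a carbonyl group. Partner A is `[BH3-:9][NH3+:7]`, which bears H9, N7, H7 and B9, and partner B is `C[C@@H]([CH:6]=[O:1])C1OCCO1`, which bears O1 and C6. In partner A, B9 and N7 are joined to each other, B9 carries H9 and N7 carries H7. In partner B, C6 is an aldehyde carbon, doubly bonded to O1. The neighbouring carbon bears a methyl group and a five-membered ring with two oxygens.

What has to change? H7-O1 and H9-C6 form, H7-N7 and B9-H9 break, and C6-O1 drops to a single bond. A drawing names the bonds that change and stops there. Anything beyond it is expectation, and it deserves to be kept apart from what was found.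

The forecaster reasoned that the B9-H9 bond was weak and hydridic. It reasoned that the negative charge developing on O1 would then pull H7 from N7. From the structures the H9-C6 distance should be fairly short at the transition state, and the H7-N7 bond should be only modestly stretched. The forecaster concluded that H9-C6 would be further along than H7-N7. The forecaster thought that the alkyl branching beside C6 would raise the barrier a little.

Now to the tests, and the sceptic's plainest question comes at the start: is there a single climb between the two sides at all? The path runs in one stage, with a single imaginary frequency of 659i cm-1. What does the saddle point look like? The optimised structure has H7-O1 at 1.39 Å and H9-C6 at 1.36 Å and H7-N7 at 1.14 Å and B9-H9 at 1.38 Å at the transition state. The forecast of 1.45 Å for H9-C6 came out 0.09 Å too long, which counts as a hit. On the nitrogen side, the forecast of 1.15 Å for H7-N7 came out 0.01 Å too long, which counts as a hit.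

Distances in ångström still need a yardstick for comparing unlike bonds, and that yardstick has to be defined. Here, by bond order is meant the Wiberg bond order in the IAO basis, by charge the IAO charge, at B3LYP-D3(BJ)/def2-SVP. How far has each bond come, then? B9-H9 has made 49% of its change in bond order at the transition state, and H9-C6 has made 47% of its change in bond order. On the other pair, H7-O1 has made 33% of its change in bond order, and H7-N7 has made 33% of its change in bond order. Set side by side, at the transition state, B9-H9 and H9-C6 are about equally far along, and at the transition state, H7-O1 and H7-N7 are about equally far along. The blind forecast that H9-C6 would be further along than H7-N7 at the transition state has the numbers leaning in its favour: they put H9-C6 ahead, though not by enough on every measure for a firm call. Where does the saddle lie between the two ends? The saddle point is central, and the four forming and breaking bonds have made 40% of their change in bond order on average at the transition state.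

Which partner gives electrons on the way there? Partner A has given up 0.28 e of charge at the transition state, and partner B has taken up 0.28 e of charge at the transition state.

Energies come next, and they need a convention of their own: unless something else is named, an energy here is an electronic energy at ωB97M-V/def2-TZVP on geometries from B3LYP-D3(BJ)/def2-SVP in the gas phase, and a barrier is counted from the separated molecules. What does it cost to bend each partner into its shape at the saddle point? The electronic distortion energy of partner A at B3LYP-D3(BJ)/def2-SVP in the gas phase, 19.7 kcal/mol, is larger than that of partner B, 17.1 kcal/mol. And what passes between the two once they are bent? The calculation has an electronic interaction energy of -42.1 kcal/mol between the two distorted partners at the transition state at B3LYP-D3(BJ)/def2-SVP in the gas phase.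

How high is the climb itself? The answer is a barrier in electronic energy above the separated molecules at ωB97M-V/def2-TZVP//B3LYP-D3(BJ)/def2-SVP in the gas phase that comes to 2.1 kcal/mol. The blind forecast of 19.0 kcal/mol for the barrier in electronic energy above the separated molecules at ωB97M-V/def2-TZVP//B3LYP-D3(BJ)/def2-SVP in the gas phase came out 16.9 kcal/mol too high. Where does the step end? It closes with a reaction energy in electronic energy between the separate, relaxed molecules of the two sides at ωB97M-V/def2-TZVP//B3LYP-D3(BJ)/def2-SVP in the gas phase that comes to -26.5 kcal/mol.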